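Student: Can you take me through this step from its structures, and tell me what margin to keep on a further step of its kind?

Tutor: Gladly. Start from the groups at the reacting atoms, which the drawing shows: `[CH2:5]=[NH+:9][CH2-:3].FC(F)[C:1]1=[CH:4]CCC1>>FC(F)[C@@:1]12CCC[C@@H:4]1[CH2:3][NH:9][CH2:5]2`. As drawn, from left to right, this step is a 1,3-dipolar cycloaddition of an azomethine ylide to an alkene. The group on the reacting carbon of the ring sits under the dipole's middle atom, and the ring that holds the reacting double bond points away from that atom.

On the left stands the three-atom chain `[CH2:5]=[NH+:9][CH2-:3]`. C5 is a methylene end doubly bonded to N9, N9 carries one hydrogen and the formal positive charge, and C3 is a methylene end with the formal negative charge. Its partner `FC(F)[C:1]1=[CH:4]CCC1` is a five-membered carbon ring with a double bond between C1 and C4. C1 bears the difluoromethyl group and no hydrogen, while C4 bears one hydrogen. Each of these two atoms has a ring methylene group as its neighbour.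

On the right stands `FC(F)[C@@:1]12CCC[C@@H:4]1[CH2:3][NH:9][CH2:5]2`, one molecule made of two five-membered rings that share the C1-C4 bond. The new bonds are C5-C1 and C3-C4. C5-N9 drops to a single bond, and C1-C4 drops to a single bond. In the product, N9 carries one hydrogen and no formal charge, and C1 is bonded to four carbons. C1 and C4 are drawn as stereocentres.

The comparison is of electronic energies in the gas phase; the two levels differ in how the energy is computed, not in the structures: the geometries are those of B3LYP-D3(BJ)/def2-SVP; a reaction energy is the difference between the separate, relaxed molecules of the two sides. This step's reaction energy is -70.3 kcal/mol at B3LYP-D3(BJ)/def2-SVP and -62.5 kcal/mol at B3LYP-D3(BJ)/def2-TZVP; that is a shift of +7.8 kcal/mol. Over 449 counted steps of this class, shifts run from +5.9 kcal/mol to +8.0 kcal/mol in eight cases of ten, with a median of +6.7 kcal/mol; among those counted, this step lies inside that span. Given a further step of the class, the reaction energy at B3LYP-D3(BJ)/def2-TZVP is estimated as the one at B3LYP-D3(BJ)/def2-SVP plus 6.7 kcal/mol, give or take 1.3 kcal/mol, that span's farthest reach from its median; what the margin covers is the shift's spread among the counted steps, not the error of either level. This step by the rule: -70.3 kcal/mol plus 6.7 kcal/mol comes to -63.6 kcal/mol, where B3LYP-D3(BJ)/def2-TZVP gives -62.5 kcal/mol; the difference, 1.1 kcal/mol, is inside the margin. With the geometries unchanged, a better level, ωB97M-V/def2-TZVP, gives this step a reaction energy of -76.5 kcal/mol.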